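Student: the same ketene and the same cyclic enol ether can join in two orientations, so how high is each barrier, and what differs between the two transition states?

Start with what the drawings show. The ketene is `C[C:1](Cl)=[C:6]=O`. Its C1 bears a methyl group and a chlorine atom, and C6 is the middle carbon, doubly bonded to C1 on one side and to oxygen on the other. The partner is `C1C[CH:4]=[CH:7]O1`, a five-membered ring with one oxygen atom. Its double bond runs between C4 and C7. C7 is bonded directly to the ring oxygen, and C4 is bonded to a ring methylene group.

Both orientations build a four-membered ring from C1, C6, C4 and C7. On path 2, written `C[C:1](Cl)=[C:6]=O.C1C[CH:4]=[CH:7]O1>>C[C@@:1]1(Cl)[C:6](=O)[C@H:7]2OCC[C@@H:4]12`, the new bonds are C1-C4 and C6-C7, giving `C[C@@]1(Cl)C(=O)[C@H]2OCC[C@H]21`. On path 1, written `C[C:1](Cl)=[C:6]=O.C1C[CH:4]=[CH:7]O1>>C[C@@:1]1(Cl)[C:6](=O)[C@H:4]2CCO[C@@H:7]12`, the new bonds are C1-C7 and C6-C4, giving `C[C@@:1]1(Cl)[C:6](=O)[C@H:4]2CCO[C@H:7]21`. The fork is simply a matter of which alkene carbon meets C6.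

A forecaster who saw only these structures reasoned that C6 would be the site that accepts electrons. It reasoned that the ring oxygen would push electron density toward C4. On path 1 the forecaster expected positive charge to gather on C7, where the neighbouring oxygen should steady it. On path 2 the forecaster expected that charge to land on C4, which would have no such neighbour. The forecaster thought that the oxygen lone pair would then oppose the flow of charge. The forecaster expected that path 1 would have the lower barrier, with a clear gap between the two.

For the energies, barriers are counted from the separated molecules; unless something else is named they are given in electronic energy, in the gas phase, at ωB97M-V/def2-TZVP//B3LYP-D3(BJ)/def2-SVP. On the order of the two paths, the blind forecast that path 1 would have the lower barrier holds: the barrier in electronic energy above the separated molecules at ωB97M-V/def2-TZVP//B3LYP-D3(BJ)/def2-SVP in the gas phase on path 2, 26.4 kcal/mol, is higher than that on path 1, 4.5 kcal/mol. As to its size, the blind forecast of 7.0 kcal/mol for the gap by which path 1 would lie below the other, both barriers taken in electronic energy above the separated molecules at ωB97M-V/def2-TZVP//B3LYP-D3(BJ)/def2-SVP in the gas phase, came out 14.9 kcal/mol too small. Set side by side, the barrier in electronic energy above the separated molecules at ωB97M-V/def2-TZVP//B3LYP-D3(BJ)/def2-SVP in the gas phase of path 1 lies 21.9 kcal/mol below that of path 2, and path 1 is favoured over path 2, of the paths computed.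

Now look inside the transition states, bond by bond. A word on the yardstick: the bond orders are of Wiberg's kind, in the IAO basis, at B3LYP-D3(BJ)/def2-SVP. In the calculation, C1-C4 stands at 23% of its change in bond order at the transition state of path 2, while C6-C7 stands at 64% of its change in bond order. In position along the reaction, the transition state of path 2 is central. Turning to the other orientation, C1-C7 stands at 4% of its change in bond order at the transition state of path 1, and C6-C4 stands at 43% of its change in bond order. Here the transition state of path 1 is early. A single figure describes how evenly the bonds change: the synchronicity at the transition state of path 2, 0.53, is larger than that at the transition state of path 1, 0.19. The product side can be set next to this, where the reaction energy in electronic energy between the separate, relaxed molecules of the two sides at ωB97M-V/def2-TZVP//B3LYP-D3(BJ)/def2-SVP in the gas phase on path 2, -30.6 kcal/mol, is higher than that on path 1, -36.7 kcal/mol. The averages over the two new bonds come next: the mean share of their change in bond order that the two forming bonds have made at the transition state of path 2, 43%, is larger than that at the transition state of path 1, 24%. Which mean share goes with which barrier in this pair?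

In this pair the lower barrier in electronic energy above the separated molecules at ωB97M-V/def2-TZVP//B3LYP-D3(BJ)/def2-SVP in the gas phase goes with the smaller mean share of their change in bond order that the two forming bonds have made at the transition state.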